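Two structures, nothing else: `COc1cccc([C:8](=[CH2:9])[CH2:4][S@@:2](C)=[O:6])c1>>COc1cccc([C:8]([CH2:9][O:6][S:2]C)=[CH2:4])c1`. The forecaster thought first of a cyclic array of the five atoms S2, C4, C8, C9 and O6.

I read the drawing before going on. S2 sits on C4 and carries O6 and a methyl group. C4 is joined to C8. C8 bears the methoxyphenyl ring and the double bond to C9. The methoxy group stands meta on that ring. On the right side, O6 sits between C9 and S2, and S2 keeps its methyl group. C4 ends as a terminal methylene, double-bonded to C8. Sulfur leaves one end of the three-carbon unit and oxygen arrives at the other. C9-O6 forms and C4-S2 breaks. C8-C4 rises to a double bond. C9-C8 drops to a single bond. S2-O6 drops to a single bond. The aryl ring and the methyl group change no drawn bond.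

The step drawn here, read from left to right, is a [2,3]-sigmatropic rearrangement of an allylic sulfoxide or selenoxide (the Mislow-Evans type).

Now I follow the forecaster. The forecaster pictured one motion, with O6 swinging in to C9 as the carbon-sulfur bond stretched. The forecaster reasoned that the carbon-sulfur bond would be weak and polarizable. It reasoned that the sulfinyl oxygen would be a good nucleophile toward the soft end carbon. The aryl group on C8 should conjugate with the allyl-like system at the saddle point and should lower the barrier slightly. The meta methoxy group should change almost nothing, and the methyl group on sulfur should stay innocent. The forecaster guessed a figure for the barrier from all this. The forecaster expected the breaking bond to be stretched and the forming bond to be still long. The forecaster thought both bonds would have come about equally far, and it judged the transition state central.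

Now to the calculation. Here the level is ωB97M-V/def2-TZVP//B3LYP-D3(BJ)/def2-SVP in the gas phase, energies are told in electronic energy and a barrier is measured from the minimum at the reactant end of the path, save where something else is named.

I take the two ends of the path. The calculation has a 1.6 kcal/mol reaction energy at ωB97M-V/def2-TZVP//B3LYP-D3(BJ)/def2-SVP in the gas phase, in electronic energy, between the minima at the two ends of the path.

How high is the saddle point? The climb comes out as a barrier of 26.5 kcal/mol at ωB97M-V/def2-TZVP//B3LYP-D3(BJ)/def2-SVP in the gas phase, in electronic energy, above the minimum at the reactant end of the path. The blind forecast of 24.0 kcal/mol for the barrier in electronic energy above the minimum at the reactant end of the path at ωB97M-V/def2-TZVP//B3LYP-D3(BJ)/def2-SVP in the gas phase turned out 2.5 kcal/mol too low.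

I commit to the breaking bond next. The calculation carries it from C4-S2 at 1.87 Å at the reactant end of the path to C4-S2 at 2.46 Å at the transition state. The forecast of 2.40 Å for C4-S2 turned out 0.06 Å too short, which counts as a hit.

The forming bond is my next question. The optimised structures have C9-O6 at 1.42 Å at the product end of the path and C9-O6 at 2.08 Å at the transition state. The forecast of 2.05 Å for C9-O6 turned out 0.03 Å too short, which counts as a hit.

How far has each bond come, and where has the charge gone? By bond order is meant the Wiberg bond order in the IAO basis, by charge the IAO charge, at B3LYP-D3(BJ)/def2-SVP.

I start with the charges, atom by atom. Sulfur carries 1.04 e on S2 at the reactant end of the path and then 0.68 e on S2 at the transition state. Oxygen carries -0.87 e on O6 at the reactant end of the path and then -0.69 e on O6 at the transition state. The methylene end C9 carries -0.27 e on C9 at the reactant end of the path and then -0.17 e on C9 at the transition state. The other methylene end, C4, carries -0.38 e on C4 at the reactant end of the path and then -0.28 e on C4 at the transition state.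

With the charges done, I turn to the bonds. The two reacting bonds show C9-O6 with a bond order of 0.36 and C4-S2 with a bond order of 0.36. The rest of the ring has C8-C4 with a bond order of 1.41, C9-C8 with a bond order of 1.43 and S2-O6 with a bond order of 1.17.

I want that as a share of the whole change. C9-O6 stands at 36% of its change in bond order, and C4-S2 stands at 56% of its change in bond order. C4-S2 is further along than C9-O6 at the transition state. By this measure the two bonds are less evenly advanced than the forecaster guessed.

I also check the path itself. Along the path the bonds change in one stage.

One figure remains for the pair. The two forming and breaking bonds have made 46% of their change in bond order on average at the transition state. The blind forecast that the transition state would be central holds: the transition state is central.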